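`C=[C:1](O)[O:7][CH:2]=[CH2:3]`

Study notes: one reactant, two channels. Reading the drawing first: `C=[CH:2][O:7][C:1](=C)[OH:8]` has the ether oxygen O7 between two alkene carbons. C1 carries the hydroxyl oxygen O8 and a methylene end. C2 carries one hydrogen and a methylene end of its own, which is C3 in the drawing of channel 2. O7 is the one atom bonded to both C1 and C2.

Channel 1 as drawn: `C=[CH:2][O:7][C:1](=C)[OH:8]>>C=[C:1]=[O:7].C=[CH:2][OH:8]`. Here C2-O8 forms, C2-O7 and C1-O8 break, and C1-O7 rises to a double bond. The product side is two molecules, `C=C=O` and `C=CO`.

Channel 2 as drawn: `C=[C:1](O)[O:7][CH:2]=[CH2:3]>>C=[C:1](O)[CH2:3][CH:2]=[O:7]`. Here C1-C3 forms, C1-O7 breaks, C2-O7 rises to a double bond and C2-C3 drops to a single bond. The product side is one molecule, `C=C(O)CC=O`.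

Both transition states have a ring of four reacting atoms: C1, O7, C2 and O8 in channel 1, and C1, O7, C2 and C3 in channel 2.

From these drawings the forecaster reasoned that the question would be which cyclic transition state could best spread its electrons. It thought that the small ring of channel 1 would force the angles at both carbons away from their preferred values. It judged that the two pi systems in that ring would be unable to overlap to any gain. The forecaster argued that the hydroxyl group on C1 would be consumed in channel 1 and would give no help. The forecaster reasoned that in channel 2 the hydroxyl group would push C1 toward C3 with some charge-separated character. It expected the forming carbonyl on C2 to pull the transition state down in energy. It thought that the product of channel 2 would be much more stable than the two molecules of channel 1. The forecaster expected that channel 2 would have the lower barrier, and it guessed a definite gap between the two.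

Conventions for what comes: unless something else is named, an energy here is an electronic energy at B3LYP-D3/TZVP in the gas phase, and a barrier is counted from the reactant as the data set optimised it on its own. The energies are the RGD1 data set's own, at B3LYP-D3/TZVP; the set assigned each saddle point to its reaction with a trained classifier and reports no path followed from any of them at a DFT level; bond orders and charges are ours, at B3LYP-D3(BJ)/def2-SVP on the data set's geometries. The blind forecast that channel 2 would have the lower barrier does not hold: the barrier in electronic energy at B3LYP-D3/TZVP in the gas phase (above the reactant as the data set optimised it on its own) on channel 2, 71.3 kcal/mol, is higher than that on channel 1, 64.3 kcal/mol. On the size of the gap: the blind forecast of 12.0 kcal/mol for the gap by which channel 2 would lie below the other, both barriers taken in electronic energy at B3LYP-D3/TZVP in the gas phase (above the reactant as the data set optimised it on its own), came out 19.0 kcal/mol too large.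

One more convention: the bond orders are of Wiberg's kind, in the IAO basis and the charges are IAO charges, at B3LYP-D3(BJ)/def2-SVP on the data set's geometries.

Now the geometry of the two rings. The ring of channel 1 has 1.74 Å for C2-O8 and 1.89 Å for C2-O7 and 1.49 Å for C1-O8 at the transition state of channel 1. Of the two bonds that break there: at the transition state of channel 1, C1-O8 is less advanced than C2-O7. The ring of channel 2 has 2.07 Å for C1-C3 and 1.83 Å for C1-O7 at the transition state of channel 2. Placing each saddle point between its two sides: the transition state is central in both channels.

Now the two sides of each reaction: the reaction energy in electronic energy at B3LYP-D3/TZVP in the gas phase (between the molecules of the two sides, each as the data set optimised it on its own) on channel 2, -15.8 kcal/mol, is lower than that on channel 1, 6.4 kcal/mol.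

Back to the two barriers, side by side: the barrier in electronic energy at B3LYP-D3/TZVP in the gas phase (above the reactant as the data set optimised it on its own) of channel 2 lies 7.0 kcal/mol above that of channel 1. No winner is named among these channels: the data set holds further channels from this reactant that are not told here.

What sets the two rings apart? O7 stands in both, which gives one atom to compare directly: the charge on O7 at the transition state of channel 1, -0.45 e, is more negative than that at the transition state of channel 2, -0.34 e. Does the charge on O7 go along with the barrier here? In this pair the lower barrier in electronic energy at B3LYP-D3/TZVP in the gas phase goes with the more negative charge on O7 at the transition state.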